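The forecaster reasoned from this drawing alone: `CS(=O)(=O)[N:6]=[N+:5]=[N-:9].CN(C)[CH:4]=[CH2:8]>>CN(C)[C@H:4]1[N:9]=[N:5][N:6](S(C)(=O)=O)[CH2:8]1`. The step drawn here, read from left to right, is a 1,3-dipolar cycloaddition of an azide to an alkene. Partner A is `CS(=O)(=O)[N:6]=[N+:5]=[N-:9]`, which bears N5, N6 and N9, and partner B is `[CH2:8]=[CH:4]N(C)C`, which bears C4 and C8. Two bonds form, N6-C8 and N9-C4. The dimethylamino group stands on C4, the methylsulfonyl group stands on N6, and C8 is the methylene end of the alkene. The drawn product is a ring of three nitrogens and two carbons.

What can be argued from those structures alone? The forecaster reasoned that the sulfonyl group would draw density out of the azide. It reasoned that the dimethylamino group would push density onto C8 and would leave C4 short of it. The main contact was expected to be between the filled orbital of partner B and the empty orbital of partner A. Such a match should keep a barrier down. The forecaster judged the pairing of C8 with N6 and of C4 with N9 to be electronically less ideal than the alternative, so that the barrier should be somewhat higher for it. The forecaster reasoned that C8 should carry the larger orbital coefficient, so that N6-C8 should be the more advanced of the two forming bonds. The forecaster concluded that both forming distances would lie beyond final bond lengths and inside van der Waals contact, so that the transition state should be central.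

Each of those claims needs a number. The heights come first, and their terms have to be fixed. Energies are given in free energy (harmonic, 1 atm) at ωB97M-V/def2-TZVP//B3LYP-D3(BJ)/def2-SVP in the gas phase and a barrier is counted from the complex of the two partners, unless something else is named. What does it take to bend the two partners into the shape of the saddle point? The electronic distortion energy of partner A at B3LYP-D3(BJ)/def2-SVP in the gas phase, 32.3 kcal/mol, is larger than that of partner B, 7.1 kcal/mol. And what do they return once they touch? Against that cost stands an electronic interaction energy of -27.9 kcal/mol between the two distorted partners at the transition state at B3LYP-D3(BJ)/def2-SVP in the gas phase. That leaves the climb from the complex. How far does its height depend on the method? Keeping the structures of the saddle point and of the minima on both sides as B3LYP-D3(BJ)/def2-SVP gave them, the barrier in free energy (harmonic, 1 atm) above the complex of the two partners in the gas phase is 23.5 kcal/mol at B3LYP-D3(BJ)/def2-SVP, 22.3 kcal/mol at B3LYP/6-31G(d), 23.6 kcal/mol at PBE0-D3(BJ)/def2-SVP, 29.9 kcal/mol at ωB97X-D/def2-TZVP and 29.2 kcal/mol at ωB97M-V/def2-TZVP. The blind forecast of 17.0 kcal/mol for the barrier in free energy (harmonic, 1 atm) above the complex of the two partners at ωB97M-V/def2-TZVP//B3LYP-D3(BJ)/def2-SVP in the gas phase came out 12.2 kcal/mol too low.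

And what lies at the far end of the path? The calculation closes the path with a -15.6 kcal/mol reaction energy in free energy (harmonic, 1 atm) between the minima at the two ends of the path at ωB97M-V/def2-TZVP//B3LYP-D3(BJ)/def2-SVP in the gas phase. Does the path pause anywhere on the way? Along the path the bonds change in one stage.

Next comes the geometry of the saddle point, where the two forming contacts have to be read one at a time. The optimised structure has an N6-C8 distance of 2.05 Å at the transition state. The forecast of 2.15 Å for N6-C8 came out 0.10 Å too long, which counts as a hit. At C4 the same structure shows an N9-C4 distance of 2.29 Å. On this contact, the forecast of 2.35 Å for N9-C4 came out 0.06 Å too long, which counts as a hit. How long are these two bonds once the ring has closed? The product end has an N6-C8 distance of 1.47 Å at the product end of the path and an N9-C4 distance of 1.51 Å.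

Distances say nothing directly about orbitals, charge or bonding, so each of these has to be asked about in turn. Which pair of frontier orbitals stands nearer in energy? The gap from the HOMO of partner A to the LUMO of partner B at B3LYP-D3(BJ)/def2-SVP, 9.3 eV, is larger than the gap from the HOMO of partner B to the LUMO of partner A at B3LYP-D3(BJ)/def2-SVP, 3.2 eV. The charges are IAO charges and the bond orders are of Wiberg's kind, in the IAO basis, at B3LYP-D3(BJ)/def2-SVP. Which way has charge moved between the partners? Partner B has given up 0.28 e of charge at the transition state, and partner A has taken up 0.28 e of charge at the transition state. How much bonding exists at the saddle point? The structure has N6-C8 with a bond order of 0.39 at the transition state and N9-C4 with a bond order of 0.28. The bonds of the old framework stand beside them, with C8-C4 with a bond order of 1.41, N6-N5 with a bond order of 1.28 and N5-N9 with a bond order of 2.10. How far is that along the road to the product? N6-C8 has covered 40% of the way to its product bond order at the transition state, and N9-C4 has covered 31% of the way to its product bond order. The two forming bonds have made 35% of their change in bond order on average. As for the position of the saddle point on the path, the blind forecast that the transition state would be central does not hold: this is an early transition state.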